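The forecaster saw two drawn structures, the list of bonds that change, and the kind of number that was asked for. It saw no geometry and no energy. The reactant is `CC(C)[N:8](N)[O:6][CH:3](C)C`, in which O6 links N8 to the isopropyl carbon C3. The product is `CC(C)[N+:8](N)([O-:6])[CH:3](C)C`, in which C3 sits on N8, N8 carries a formal positive charge and O6 a formal negative one. C3-O6 breaks and C3-N8 forms, while the link between N8 and O6 is drawn on both sides of the arrow.

What would the saddle point look like? The forecaster pictured C3 bridging N8 and O6, partly bonded to each. It reasoned that the charge-separated product should lie above the neutral reactant, so that the transition state should resemble the product. The new bond to nitrogen was expected to be the shorter of the two partial bonds, and the bond to oxygen was expected to be stretched somewhat further.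

How high would the climb be? The forecaster reasoned that nothing in the molecule could spread out the negative charge growing on O6. It expected the cost of separating charge to be paid almost in full at the saddle point, on top of the cost of the tight bridging arrangement. The two methyl groups on C3 were thought to ease the bridging somewhat.

Now the geometry of the optimised saddle point. It is marked by a single imaginary frequency of 735i cm-1. The bond that forms comes out as C3-N8 measuring 1.92 Å at the transition state, against C3-N8 measuring 1.57 Å at the product end of the path. The blind forecast of 1.92 Å for C3-N8 at the transition state was exactly right, which counts as a hit.

The bond that breaks starts as C3-O6 measuring 1.43 Å at the reactant end of the path, and the saddle point has C3-O6 measuring 1.98 Å at the transition state. On this length, the forecast of 2.05 Å for C3-O6 was 0.07 Å too long, which counts as a hit.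

How far along the path does the saddle point stand? A word on definitions comes in here: charges are IAO charges and bond orders are Wiberg bond orders in the IAO basis, at B3LYP-D3(BJ)/def2-SVP. In the calculation, C3-N8 stands at 52% of its change in bond order at the transition state, and C3-O6 stands at 72% of its change in bond order. Over both bonds, on average the two forming and breaking bonds stand at 62% of their change in bond order. As to where that places the saddle point, the blind forecast that the transition state would be late holds: the saddle point is late.

What remains is the height. For the energies, what follows is electronic energy at ωB97M-V/def2-TZVP on geometries from B3LYP-D3(BJ)/def2-SVP in the gas phase wherever nothing else is named, with each barrier counted from the minimum at the reactant end of the path. The product end of the path corresponds to a reaction energy of 18.7 kcal/mol in electronic energy between the minima at the two ends of the path at ωB97M-V/def2-TZVP//B3LYP-D3(BJ)/def2-SVP in the gas phase. The shift of C3 from O6 to N8 has a barrier of 74.4 kcal/mol in electronic energy above the minimum at the reactant end of the path at ωB97M-V/def2-TZVP//B3LYP-D3(BJ)/def2-SVP in the gas phase. The blind forecast of 54.0 kcal/mol for the barrier in electronic energy above the minimum at the reactant end of the path at ωB97M-V/def2-TZVP//B3LYP-D3(BJ)/def2-SVP in the gas phase was 20.4 kcal/mol too low.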